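How far have the two new bonds of this ring come when the system stands at its saddle point? Let us put the step on the board: `[CH:5]#[N+:1][NH-:4].CO[C@@H](C)[CH:7]=[O:3]>>CO[C@@H](C)[C@@H:7]1[NH:4][N:1]=[CH:5][O:3]1`. The step drawn here, read from left to right, is a 1,3-dipolar cycloaddition of a nitrile imine to a carbonyl group. Partner A is `[CH:5]#[N+:1][NH-:4]`, which bears N1, N4 and C5, and partner B is `CO[C@@H](C)[CH:7]=[O:3]`, which bears O3 and C7.

Now we read the drawing. In partner A, C5 carries one hydrogen and is triply bonded to N1, which bears the formal positive charge. N4 carries a hydrogen and the formal negative charge. In partner B, C7 is the carbonyl carbon, doubly bonded to O3. C7 also carries a hydrogen, and its neighbour is a stereocentre with a methoxy group and a methyl group.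

Two bonds form: C5-O3 and N4-C7. The product ring holds O3, C7, N4, N1 and C5. O3-C7 drops to a single bond, and C5-N1 is drawn triple on the left and double on the right. Do the two new bonds come on at the same pace? And where does the saddle point lie between the two ends?

We begin with the geometry. The saddle point has 2.13 Å for C5-O3 and 2.14 Å for N4-C7 at the transition state. The finished ring has C5-O3 at 1.36 Å at the product end of the path and N4-C7 at 1.47 Å.

To turn those lengths into progress, we need a convention: charges are IAO charges and bond orders are Wiberg bond orders in the IAO basis, at B3LYP-D3(BJ)/def2-SVP. C5-O3 stands at 22% of its change in bond order at the transition state, and N4-C7 stands at 33% of its change in bond order. The bond order of N4-C7 at the transition state, 0.33, is larger than that of C5-O3, 0.24. The optimised structure has a synchronicity of 0.79 at the transition state. What of the bonds already present in the partners? There we read a C5-N1 bond order of 2.22 at the transition state, an O3-C7 bond order of 1.60 and an N1-N4 bond order of 1.38.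

Where does that place us on the path? The two forming bonds have made 27% of their change in bond order on average, and this is an early transition state. Along the path the bonds change in one stage.

Now for the energies, starting with their footing: the level is ωB97M-V/def2-TZVP//B3LYP-D3(BJ)/def2-SVP in the gas phase and the energies are given in free energy (harmonic, 1 atm), unless something else is named; a barrier is counted from the complex of the two partners. How high is the climb? It comes out as a 15.1 kcal/mol barrier in free energy (harmonic, 1 atm) above the complex of the two partners at ωB97M-V/def2-TZVP//B3LYP-D3(BJ)/def2-SVP in the gas phase.

What does it cost to bend each partner into shape? The electronic distortion energy of partner A at B3LYP-D3(BJ)/def2-SVP in the gas phase, 15.9 kcal/mol, is larger than that of partner B, 6.5 kcal/mol. The 15.9 kcal/mol of electronic energy to distort partner A, the 6.5 kcal/mol of electronic energy to distort partner B and the electronic interaction energy of -18.7 kcal/mol between them add up to the barrier of 3.7 kcal/mol in electronic energy above the separated molecules at B3LYP-D3(BJ)/def2-SVP in the gas phase.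

Which partner gives electrons? Partner A has given up 0.15 e of charge at the transition state, and partner B has taken up 0.15 e of charge at the transition state. On the orbital side, the gap from the HOMO of partner B to the LUMO of partner A at B3LYP-D3(BJ)/def2-SVP, 6.2 eV, is larger than the gap from the HOMO of partner A to the LUMO of partner B at B3LYP-D3(BJ)/def2-SVP, 5.5 eV.

Where does the step end? The path closes with a -43.7 kcal/mol reaction energy in free energy (harmonic, 1 atm) between the minima at the two ends of the path at ωB97M-V/def2-TZVP//B3LYP-D3(BJ)/def2-SVP in the gas phase.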